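`C[C:2]#[CH:5].C1CC([S:8][OH:9])C1>>C/[CH:2]=[CH:5]/[S@@:8](C1CCC1)=[O:9]`

`C[C:2]#[CH:5].C1CCC([S:8][OH:9])C1>>C/[CH:2]=[CH:5]/[S@:8](C1CCCC1)=[O:9]`

The pair shown is made of two reactions of a single class: from left to right as drawn, a syn addition of a sulfenic acid to an alkyne over five centres, giving the vinyl sulfoxide each time.

The cyclobutyl member and the cyclopentyl member have the same alkyne on the left-hand side, propyne, and the same labels on the reacting atoms. Its triple bond runs between C2, which carries the methyl group, and C5, the terminal carbon with its own hydrogen. Its partner is the sulfenic acid, in which S8 is bonded to O9 and O9 carries H9. On the right-hand side of each reaction stands one molecule, the vinyl sulfoxide. It has two bonds that the left-hand side lacks: C5-S8, which joins the terminal carbon of the alkyne to sulfur, and C2-H9, which puts the hydrogen of the acid on the methyl-bearing carbon. O9-H9 is gone, and O9 has sulfur as its only partner, drawn through a double bond. C2-C5 is drawn as a double bond on the right-hand side. The one group that is changed is the ring on sulfur: a four-membered carbon ring in the cyclobutyl member, a five-membered carbon ring in the cyclopentyl member. On both sides of each reaction, this ring is attached through one ring carbon directly to S8, an atom whose bonds change.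

Structures are not part of the comparison: reactants and products are the gas-phase ones in both media; reaction energies are ranked with their signs, the more negative being the lower, and not ranked at 1.0 kcal/mol or less apart; both reaction energies are defined alike: the difference between the separate, relaxed molecules of the two sides, with the left-hand side subtracted; the level B3LYP-D3(BJ)/def2-SVP and electronic energy are common to the four reaction energies.

In the gas phase the reaction energy of the cyclobutyl member is -26.4 kcal/mol and that of the cyclopentyl member -27.7 kcal/mol: the cyclopentyl member is lower in reaction energy by 1.3 kcal/mol.

The reaction energies in a conductor-like polarizable continuum model of acetonitrile are -25.3 kcal/mol (the cyclobutyl member) and -26.5 kcal/mol (the cyclopentyl member); the cyclopentyl member's reaction energy is the lower of the two, by 1.2 kcal/mol.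

Run the cyclopentyl member's reaction forwards and the cyclobutyl member's backwards, on paper: the energy of that exchange is the cyclopentyl member's reaction energy less the cyclobutyl member's.

From the gas phase to the conductor-like model of acetonitrile, +1.1 kcal/mol is the shift of the cyclobutyl member's reaction energy and +1.2 kcal/mol that of the cyclopentyl member's; the difference reads -1.3 kcal/mol in the gas phase and -1.2 kcal/mol in the conductor-like model of acetonitrile and so changes by 0.1 kcal/mol.

From 172 reactions of this class 217 pairs were formed and counted: 0.5 kcal/mol is the median size of a difference's change, 0.7 kcal/mol that of a reaction energy's shift; in eight pairs out of ten the change is 0.9 kcal/mol or less; for the 144 pairs that can be ranked in the gas phase, the ranking in the conductor-like model of acetonitrile is the same in 133, reversed in none and too close to call in 11; this pair was itself counted.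

For a pair of the class that was not counted, the difference in the gas phase is kept as the estimate in the conductor-like model of acetonitrile, with 0.9 kcal/mol either way covering eight cases out of ten; the ranking is kept in 133 of 144 ranked pairs; for a single reaction energy the median shift is 0.7 kcal/mol, above the difference's 0.5 kcal/mol yet under two times that; the counts compare one setting with the other and give no verdict on the continuum model.

Carried over unchanged, this pair's difference would be off by 0.1 kcal/mol, within the 0.9 kcal/mol allowed; and the cyclopentyl member keeps the lower reaction energy from the gas phase to the conductor-like model of acetonitrile.

How often such an estimate holds was counted on some computed cases of the class; for further cases it may hold less often.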